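Question: for the cycloaddition `C/[N+:9]([O-:8])=[CH:5]/C1CC1.NC(=O)[CH:1]=[CH2:3]>>C[N:9]1[O:8][C@H:1](C(N)=O)[CH2:3][C@@H:5]1C1CC1`, how high is the barrier at each level of theory applied to it, and how does each value stand against that of the level at which the geometries were optimised?

Two bonds have to be made, C5-C3 and O8-C1. Nothing is broken outright. C5-N9, drawn double in `C/[N+:9]([O-:8])=[CH:5]/C1CC1`, drops to a single bond, and C3-C1, the double bond of `NC(=O)[CH:1]=[CH2:3]`, drops to a single bond as well. O8 carries the formal negative charge and N9 the formal positive one in the first molecule; in the product `C[N:9]1[O:8][C@H:1](C(N)=O)[CH2:3][C@@H:5]1C1CC1` both are neutral. C5 bears the cyclopropyl group, C1 the amide group, and C3 is the methylene end of the alkene. The atoms C5, N9, O8, C1 and C3 end up in one five-membered ring.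

The saddle point is exo, with the amide carbonyl group s-cis to the reacting C3-C1 double bond. It and the minima on both sides were optimised at B3LYP-D3(BJ)/def2-SVP in the gas phase; every other level is a single point on those structures. What remains open can only be asked. How high is the barrier at the geometry's own level? What do the three other levels make of it? What does each give for the reaction energy?

A convention comes before any energy: unless something else is named, an energy here is an electronic energy at B3LYP-D3(BJ)/def2-SVP in the gas phase, and a barrier is counted from the separated molecules.

Barriers come before anything else. The saddle point has a 2.4 kcal/mol barrier in electronic energy above the separated molecules at B3LYP-D3(BJ)/def2-SVP in the gas phase. A single point on the same structures finds a 2.1 kcal/mol barrier in electronic energy above the separated molecules at B3LYP-D3(BJ)/6-31G(d)//B3LYP-D3(BJ)/def2-SVP in the gas phase. The next single point returns an 11.0 kcal/mol barrier in electronic energy above the separated molecules at B3LYP/6-31G(d)//B3LYP-D3(BJ)/def2-SVP in the gas phase. One further single point yields a 6.1 kcal/mol barrier in electronic energy above the separated molecules at PBE0-D3(BJ)/def2-TZVP//B3LYP-D3(BJ)/def2-SVP in the gas phase.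

Now the reaction energies, in the same order. Ring closure comes with a reaction energy in electronic energy between the separate, relaxed molecules of the two sides at B3LYP-D3(BJ)/def2-SVP in the gas phase that comes to -33.2 kcal/mol. Next stands a reaction energy in electronic energy between the separate, relaxed molecules of the two sides at B3LYP-D3(BJ)/6-31G(d)//B3LYP-D3(BJ)/def2-SVP in the gas phase that comes to -34.2 kcal/mol. Then comes a reaction energy in electronic energy between the separate, relaxed molecules of the two sides at B3LYP/6-31G(d)//B3LYP-D3(BJ)/def2-SVP in the gas phase that comes to -26.8 kcal/mol. The series ends with a reaction energy in electronic energy between the separate, relaxed molecules of the two sides at PBE0-D3(BJ)/def2-TZVP//B3LYP-D3(BJ)/def2-SVP in the gas phase that comes to -34.4 kcal/mol.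

Finally the shifts, again in that order. In electronic energy in the gas phase, the change from B3LYP-D3(BJ)/def2-SVP to B3LYP-D3(BJ)/6-31G(d)//B3LYP-D3(BJ)/def2-SVP moves the barrier, counted from the separated molecules, by 0.3 kcal/mol, which counts as about the same. In electronic energy in the gas phase, the change from B3LYP-D3(BJ)/def2-SVP to B3LYP/6-31G(d)//B3LYP-D3(BJ)/def2-SVP raises the barrier, counted from the separated molecules, by 8.6 kcal/mol. In electronic energy in the gas phase, the change from B3LYP-D3(BJ)/def2-SVP to PBE0-D3(BJ)/def2-TZVP//B3LYP-D3(BJ)/def2-SVP raises the barrier, counted from the separated molecules, by 3.7 kcal/mol.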